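`O=[C:2]1[CH2:6][C@@:9](c2c(F)c(F)c(F)c(F)c2F)(C(F)(F)F)[O:3]1`

The exam question is how high the barrier of the step below comes out at each level of theory applied to it, and what reaction energy each level gives.

The reactant holds a four-membered ring of C2, C6, C9 and O3. C2 is a carbonyl carbon, with a doubly bonded oxygen outside the ring, and it is joined to the ring oxygen O3 and to C6. C6 is a methylene group between C2 and C9. C9 carries a pentafluorophenyl group and a trifluoromethyl group and is also bonded to O3. The reaction as drawn is `O=[C:2]1[CH2:6][C@@:9](c2c(F)c(F)c(F)c(F)c2F)(C(F)(F)F)[O:3]1>>O=[C:2]=[O:3].Fc1c(F)c(F)c([C:9](C(F)(F)F)=[CH2:6])c(F)c1F`.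

As drawn, from left to right, this step is a loss of carbon dioxide from a beta-lactone ([2+2] cycloreversion to an alkene).

Reading across the arrow, C6-C2 and C9-O3 break, C6-C9 rises to a double bond and O3-C2 rises to a double bond. C2 leaves with its two oxygens as carbon dioxide. C9 keeps both of its groups on the new alkene, whose other end is C6.

The saddle point and the minima on both sides were optimised at B3LYP-D3(BJ)/def2-SVP, and every other level is a single point on those structures. Two questions are open. How high is the barrier at each level? What shift does each single point bring against the level of the optimisation?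

For the energies, what follows is electronic energy at B3LYP-D3(BJ)/def2-SVP in the gas phase wherever nothing else is named, with each barrier counted from the reactant at its lowest located minimum. The series of barriers starts from a barrier of 41.6 kcal/mol in electronic energy above the reactant at its lowest located minimum at B3LYP-D3(BJ)/def2-SVP in the gas phase. The first single point gives a barrier of 42.6 kcal/mol in electronic energy above the reactant at its lowest located minimum at B3LYP/def2-SVP//B3LYP-D3(BJ)/def2-SVP in the gas phase. Next stands a barrier of 40.2 kcal/mol in electronic energy above the reactant at its lowest located minimum at B3LYP-D3(BJ)/6-31G(d)//B3LYP-D3(BJ)/def2-SVP in the gas phase. The calculation then arrives at a barrier of 50.3 kcal/mol in electronic energy above the reactant at its lowest located minimum at M06-2X/6-311+G(d,p)//B3LYP-D3(BJ)/def2-SVP in the gas phase. The series closes with a barrier of 50.2 kcal/mol in electronic energy above the reactant at its lowest located minimum at M06-2X/def2-TZVP//B3LYP-D3(BJ)/def2-SVP in the gas phase.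

Now the reaction energies, with `O=C=O` and `C=C(c1c(F)c(F)c(F)c(F)c1F)C(F)(F)F` as the separate products. In the same order of levels, the series opens with a reaction energy of -10.7 kcal/mol in electronic energy between the separate, relaxed molecules of the two sides at B3LYP-D3(BJ)/def2-SVP in the gas phase. The first single point comes to a reaction energy of -15.0 kcal/mol in electronic energy between the separate, relaxed molecules of the two sides at B3LYP/def2-SVP//B3LYP-D3(BJ)/def2-SVP in the gas phase. Next stands a reaction energy of -8.9 kcal/mol in electronic energy between the separate, relaxed molecules of the two sides at B3LYP-D3(BJ)/6-31G(d)//B3LYP-D3(BJ)/def2-SVP in the gas phase. Then comes a reaction energy of -11.8 kcal/mol in electronic energy between the separate, relaxed molecules of the two sides at M06-2X/6-311+G(d,p)//B3LYP-D3(BJ)/def2-SVP in the gas phase. The final entry is a reaction energy of -12.5 kcal/mol in electronic energy between the separate, relaxed molecules of the two sides at M06-2X/def2-TZVP//B3LYP-D3(BJ)/def2-SVP in the gas phase.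

That leaves the shifts of the barrier. Taking the levels in the same order, set against B3LYP-D3(BJ)/def2-SVP, B3LYP-D3(BJ)/6-31G(d)//B3LYP-D3(BJ)/def2-SVP lowers the barrier, counted from the reactant at its lowest located minimum, by 1.4 kcal/mol, both in electronic energy in the gas phase. Next, set against B3LYP-D3(BJ)/def2-SVP, M06-2X/6-311+G(d,p)//B3LYP-D3(BJ)/def2-SVP raises the barrier, counted from the reactant at its lowest located minimum, by 8.7 kcal/mol, both in electronic energy in the gas phase. Finally, set against B3LYP-D3(BJ)/def2-SVP, M06-2X/def2-TZVP//B3LYP-D3(BJ)/def2-SVP raises the barrier, counted from the reactant at its lowest located minimum, by 8.6 kcal/mol, both in electronic energy in the gas phase.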